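`O[N:4]=[CH2:6].CC(C)[CH:8](C)[NH2:5]`

The forecaster thought first of a double hydrogen transfer in which each hydrogen would go to the unsuited atom. It reasoned that H8 would leave C8 with the character of a hydride and would nonetheless go to nitrogen N4. It reasoned likewise that H5 would leave N5 with the character of a proton and would nonetheless go to carbon C6. The forecaster argued that this mismatch of polarity should place the barrier toward the upper part of the range it assumed for transfers of two hydrogens between closed-shell partners.

What do the structures themselves say? The reactants are `O[N:4]=[CH2:6]` and `CC(C)[CH:8](C)[NH2:5]`, and the products are `O[NH:4][CH3:6]` and `[H]/[N:5]=[C:8](/C)C(C)C`. C6-H5 forms and N4-H8 forms. N5-H5 breaks and C8-H8 breaks. C8-N5 rises to a double bond, and C6-N4 drops to a single bond. The six reacting atoms make up a ring of six atoms at the transition state.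

How did the forecaster picture the geometry? The forecaster reasoned that C8 should tolerate positive charge, since it thought the alkyl groups and the lone pair of N5 would support it. It expected N4-H8 to be fairly short for that reason. It expected N5-H5 to be clearly stretched as well. The forecaster judged that both hydrogens would be partly handed over and that the reaction energy would be small, so that the transition state should be central.

The RGD1 data set gives the saddle point and the energies: electronic energies at B3LYP-D3/TZVP in the gas phase, each side as the set optimised it, each molecule on its own. Ours, on the set's geometries, are the bond orders (Wiberg, IAO basis) and the IAO charges, at B3LYP-D3(BJ)/def2-SVP. The set assigned the saddle point to this reaction with a trained classifier, and it reports no path followed from it at a DFT level.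

Where does H8 stand between C8 and N4? The optimised saddle point has C8-H8 measuring 1.42 Å at the transition state and N4-H8 measuring 1.24 Å. On that nitrogen-hydrogen distance, the forecast of 1.30 Å for N4-H8 came out 0.06 Å too long, which counts as a hit.

Where does H5 stand between N5 and C6? The same structure shows C6-H5 measuring 1.43 Å and N5-H5 measuring 1.24 Å. The forecast of 1.30 Å for N5-H5 came out 0.06 Å too long, which counts as a hit.

What do the bond orders add for the two forming bonds? Here the bond order of C6-H5 at the transition state, 0.40, is smaller than that of N4-H8, 0.55. For the two breaking bonds, the bond order of N5-H5 at the transition state, 0.54, is larger than that of C8-H8, 0.36. The two carbon-nitrogen bonds of the ring come with a bond order of 1.32 for C8-N5 at the transition state and a bond order of 1.29 for C6-N4.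

How far has each bond come? For the pair that holds H8, C8-H8 has made 61% of its change in bond order, and N4-H8 has made 60% of its change in bond order. For the pair that holds H5, N5-H5 has made 42% of its change in bond order, and C6-H5 has made 42% of its change in bond order. Between the two nitrogen-hydrogen bonds, at the transition state, N4-H8 is further along than N5-H5. The four shares give a synchronicity of 0.88 at the transition state, and on average the four forming and breaking bonds stand at 52% of their change in bond order at the transition state. As to the place of the saddle point between the two sides, the blind forecast that the transition state would be central holds: the saddle point is central.

How do the two sides compare in energy? The calculation finds a reaction energy of 2.6 kcal/mol. For the back reaction there is a reverse barrier above the separate products that comes to 42.8 kcal/mol.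

How high is the climb in the forward direction? The data set has a 45.4 kcal/mol barrier above the separate reactants. On this height, the blind forecast of 55.0 kcal/mol for the barrier came out 9.6 kcal/mol too high.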